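What is known here before any calculation? Only the drawing, and the drawing comes first. The reactant is `CC[C@@:4]1(C(F)(F)F)[CH2:5][C:6](=O)[O:7]1`. It holds a four-membered ring. The ring atoms are C4, C5, C6 and O7. C4 carries an ethyl group and a trifluoromethyl group, and inside the ring it is bonded to C5 and to O7. C5 is a methylene carbon that links C4 to C6. C6 carries a carbonyl oxygen and is bonded to the ring oxygen O7.

The whole change as drawn is `CC[C@@:4]1(C(F)(F)F)[CH2:5][C:6](=O)[O:7]1>>CC[C:4](C(F)(F)F)=[O:7].O=[C:6]=[CH2:5]`. Read from left to right, it breaks two bonds, C5-C4 and O7-C6. C5-C6 rises to a double bond. C4-O7 rises to a double bond. The ethyl and trifluoromethyl groups stay on C4 in `CCC(=O)C(F)(F)F`, and C5 and C6 leave as `C=C=O`.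

As drawn, from left to right, this step is a [2+2] cycloreversion of a beta-lactone to a ketene and a carbonyl compound.

A name for the step leaves several things open. Where on the path does the transition state lie? How high is the barrier? Does the path have one stage or several? How far have the two breaking bonds come at given points along the way? And where does the product end of the path lie in energy? None of this can be read off the structures, and each question needs a number.

Any energy needs its ground stated: barriers are counted from the minimum at the reactant end of the path; unless something else is named they are given in electronic energy, in the gas phase, at B3LYP-D3(BJ)/def2-SVP. A claim about a bond needs its measure stated too. By bond order is meant the Wiberg bond order in the IAO basis, by charge the IAO charge.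

Now follow the reaction from the ring end. What has to be known is where the two breaking bonds stand on the climb, and which energy belongs to that position. On the climb, at 25% of the stretch of the path in which the bonds change the electronic energy at B3LYP-D3(BJ)/def2-SVP in the gas phase is 34.0 kcal/mol above the minimum at the reactant end of the path, with C5-C4 at 1.82 Å (bond order 0.82), O7-C6 at 1.58 Å (0.77).

The next thing to pin down is the top of the climb. Where on the stretch does it stand? The transition state comes at 58% of the stretch of the path in which the bonds change. Its height is what a sceptic asks for straight away. This saddle point carries a barrier in electronic energy above the minimum at the reactant end of the path at B3LYP-D3(BJ)/def2-SVP in the gas phase that comes to 55.7 kcal/mol. Beside it stands a barrier in electronic energy above the minimum at the reactant end of the path at ωB97M-V/def2-TZVP//B3LYP-D3(BJ)/def2-SVP in the gas phase that comes to 59.1 kcal/mol.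

A height alone leaves the character of the saddle point open. Is it an early one or a late one? Judged by how far the bond changes have come, the transition state is late. And does any stop lie between the ring and the two separate molecules? The path runs in one stage.

Beyond the saddle point, the things to look at are the same two bonds, C5-C4 and O7-C6, and the energy that goes with them. At 77% of the stretch of the path in which the bonds change the electronic energy at B3LYP-D3(BJ)/def2-SVP in the gas phase is 50.5 kcal/mol above the minimum at the reactant end of the path, with C5-C4 at 2.31 Å (bond order 0.16), O7-C6 at 2.12 Å (0.13). At 77% of that stretch the path is not yet at its end: the energy there lies 22.2 kcal/mol above the minimum at the product end of the path. The calculation gives a 28.3 kcal/mol reaction energy in electronic energy between the minima at the two ends of the path at B3LYP-D3(BJ)/def2-SVP in the gas phase.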